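What could the forecaster see, and what not? It saw the structures, the bonds that change, and what was asked. It saw no number from the calculation. I put myself at the same desk.

The reactants are `C[C:9](C)=[NH:7]` and `C[C:5](=O)[NH2:6]`. The product is `C[C:5](=O)[C:9](C)(C)[NH:7][NH2:6]`. I read off the changes. C5-C9 forms. N6-N7 forms. C5-N6 breaks. The drawn double bond C9-N7 drops to a single bond. The four reacting atoms are C5, N6, N7 and C9, and they make a ring of four at the transition state. C9 carries two methyl groups. C5 carries the carbonyl oxygen and a methyl group. That is all the drawing tells me.

Now the forecast. The forecaster reasoned that a four-membered arrangement of the reacting atoms would be costly and poorly matched in its orbitals. It reasoned that the breaking amide bond should be strengthened by delocalisation of the nitrogen lone pair into the carbonyl group. It thought the imine double bond would be a strong one to spend, and it thought the new nitrogen-nitrogen bond would be a weak one to get in return. The forecaster concluded that the product side should lie above the reactant side in energy. The forecaster inferred that the transition state should look like the product, so it expected a late one. It expected the forming carbon-carbon bond to be fairly short there, and it expected the breaking amide bond to be stretched well past its resting length. From the four-membered geometry, the lost amide delocalisation and the energy cost of the product, it expected a large barrier.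

I commit to that as the expectation and move to the calculation. Geometry comes before anything else. The calculation places C5-C9 at 1.81 Å and N6-N7 at 1.91 Å and C5-N6 at 1.58 Å at the transition state.

Next question: how far has each bond changed in that one picture? A word on definitions: the charges are IAO charges and the bond orders are of Wiberg's kind, in the IAO basis, at B3LYP-D3(BJ)/def2-SVP on the data set's geometries. The calculation gives a bond order of 0.58 for C5-C9 at the transition state and a bond order of 0.55 for N6-N7. For the breaking bond it gives a bond order of 0.79 for C5-N6, and for the imine bond a bond order of 1.20 for C9-N7. In shares of the change: C5-C9 has made 62% of its change in bond order, and N6-N7 has made 53% of its change in bond order. For the amide bond, C5-N6 has made 35% of its change in bond order. Over the ring, on average the three forming and breaking bonds stand at 50% of their change in bond order.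

Now I need energies. The convention: what follows is electronic energy at B3LYP-D3/TZVP in the gas phase wherever nothing else is named, with each barrier counted from the separate reactants, each as the data set optimised it on its own. The RGD1 data set reports no path followed from this saddle point at a DFT level; it assigned the saddle point to this reaction with a trained classifier; the energies, at B3LYP-D3/TZVP, are the set's own, and the bond orders and charges are ours, at B3LYP-D3(BJ)/def2-SVP on the set's geometries. The calculation gives an 84.3 kcal/mol barrier in electronic energy at B3LYP-D3/TZVP in the gas phase (above the separate reactants, each as the data set optimised it on its own). Between the two sides it gives a reaction energy in electronic energy at B3LYP-D3/TZVP in the gas phase (between the molecules of the two sides, each as the data set optimised it on its own) that comes to 29.0 kcal/mol. For the way back it gives a reverse barrier of 55.2 kcal/mol in electronic energy at B3LYP-D3/TZVP in the gas phase (above the product as the data set optimised it on its own).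

Now the verdicts, item by item. On the barrier: the blind forecast of 58.0 kcal/mol for the barrier in electronic energy at B3LYP-D3/TZVP in the gas phase (above the separate reactants, each as the data set optimised it on its own) lies 26.3 kcal/mol under the calculated value. On the carbon-carbon distance: the blind forecast of 2.05 Å for C5-C9 at the transition state is 0.24 Å longer than the calculated value. On the amide distance: the forecast of 1.95 Å for C5-N6 is 0.37 Å longer than the calculated value. On the look of the saddle point: the blind forecast that the transition state would be late does not hold: the saddle point is central.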